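Notes to self. The bonds to make, as drawn in `CC[C:5]#[N+:2][N-:6]C.CC(C)[C:1]#[CH:3]>>CC[c:5]1[n:2][n:6](C)[cH:3][c:1]1C(C)C`, are C5-C1 and N6-C3. The rival drawing, `CC[C:5]#[N+:2][N-:6]C.CC(C)[C:1]#[CH:3]>>CC[c:5]1[n:2][n:6](C)[c:1](C(C)C)[cH:3]1`, makes C5-C3 and N6-C1 from the same two molecules. Two bonds form on each path, and neither drawing marks a bond as breaking outright. The triple bonds C5-N2 and C1-C3 of the reactants end up as ring bonds.

What sits where? In `CC[C:5]#[N+:2][N-:6]C` the chain runs from C5, which carries the ethyl group, through N2, with its formal plus charge, to N6, which carries the methyl group and the formal minus charge. C5 and N6 are the two ends that take up new bonds. In `[CH:3]#[C:1]C(C)C` the triple bond has two different ends: C1 carries the isopropyl group and C3 carries the hydrogen. That gives the fork. Either the substituted carbon C1 goes to C5, or it goes to N6.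

Both products have a five-membered ring. In `CCc1nn(C)cc1C(C)C` the isopropyl carbon sits next to the ethyl carbon. In `CCc1cc(C(C)C)n(C)n1` it sits next to the nitrogen with the methyl group.

Open questions: how far have the new bonds come at each transition state, how high is each barrier, and does anything tell the two transition states apart?

Bond progress needs a convention: bond orders are Wiberg bond orders in the IAO basis and charges are IAO charges, at B3LYP-D3(BJ)/def2-SVP. Take the path that joins C5 to C1 and N6 to C3. In the calculation, C5-C1 has covered 16% of the way to its product bond order at the transition state of the substituted carbon at carbon path, and N6-C3 has covered 15% of the way to its product bond order.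

Now the rival, joining C5 to C3 and N6 to C1. On this path the reacting atoms form a ring of five atoms at the transition state. Here C5-C3 has covered 16% of the way to its product bond order at the transition state of the substituted carbon at nitrogen path, and N6-C1 has covered 13% of the way to its product bond order.

On to the energies. The level is ωB97M-V/def2-TZVP//B3LYP-D3(BJ)/def2-SVP in the gas phase, the energies are given in electronic energy and a barrier is counted from the separated molecules, unless something else is named. How high does each path stand? The barrier in electronic energy above the separated molecules at ωB97M-V/def2-TZVP//B3LYP-D3(BJ)/def2-SVP in the gas phase on the substituted carbon at nitrogen path, 7.2 kcal/mol, and that on the substituted carbon at carbon path, 8.0 kcal/mol, are about the same. Put as one gap, the barrier in electronic energy above the separated molecules at ωB97M-V/def2-TZVP//B3LYP-D3(BJ)/def2-SVP in the gas phase of the substituted carbon at carbon path and that of the substituted carbon at nitrogen path lie 0.8 kcal/mol apart, which counts as about the same. Can a winner be named from this pair? The substituted carbon at nitrogen path and the substituted carbon at carbon path lie too close to name a winner.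

Next, the transition states side by side. Is either one lopsided, with one new bond running ahead of its partner? C5-C1 and N6-C3 are about equally far along at the transition state of the substituted carbon at carbon path, and C5-C3 and N6-C1 are about equally far along at the transition state of the substituted carbon at nitrogen path. Where do they sit on the way to the products? The transition state is early in both paths.

What about the charges on the four reacting atoms? The saddle point with C1 facing C5 shows C5 with a charge of 0.01 e at the transition state of the substituted carbon at carbon path and N6 with a charge of -0.22 e. Its two carbons from the triple bond show C1 with a charge of -0.07 e and C3 with a charge of -0.23 e.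

The saddle point with C1 facing N6 shows C5 with a charge of 0.03 e at the transition state of the substituted carbon at nitrogen path and N6 with a charge of -0.24 e. Its two carbons from the triple bond show C3 with a charge of -0.27 e and C1 with a charge of -0.03 e.

And the two products, relative to the starting molecules? The reaction energy in electronic energy between the separate, relaxed molecules of the two sides at ωB97M-V/def2-TZVP//B3LYP-D3(BJ)/def2-SVP in the gas phase on the substituted carbon at nitrogen path, -112.4 kcal/mol, is lower than that on the substituted carbon at carbon path, -111.2 kcal/mol.

For my notes, the same pair of barriers at the geometry's own level: the barrier in electronic energy above the separated molecules at B3LYP-D3(BJ)/def2-SVP in the gas phase on the substituted carbon at carbon path, 4.7 kcal/mol, is higher than that on the substituted carbon at nitrogen path, 3.6 kcal/mol.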